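Bonds to make and break in `CCOC(=O)/[CH:5]=[CH:7]\[CH2:6][N:4]=[N+:9]=[N-:8]>>CCOC(=O)[C@@H:5]([CH:7]=[CH2:6])[N:8]=[N+:9]=[N-:4]`: N8-C5 forms, N4-C6 breaks. The step drawn here, read from left to right, is a [3,3]-sigmatropic shift of an allylic azide (Winstein rearrangement). Note to self, start with the reactant, `CCOC(=O)/[CH:5]=[CH:7]\[CH2:6][N:4]=[N+:9]=[N-:8]`, an open-chain ethyl ester carrying an azide. C5 bears the ethyl ester group and one hydrogen, and a double bond joins it to C7, which bears one hydrogen. That double bond is drawn cis, with the ester carbon and C6 on the same side. C6 is a methylene group joined to C7 and N4. The azide runs N4, N9, N8: N4 is the nitrogen on carbon, N9 the central nitrogen with the formal plus charge, N8 the terminal nitrogen with the formal minus charge. Now the product, `[CH2:6]=[CH:7][C@@H:5]([N:8]=[N+:9]=[N-:4])C(=O)OCC`. C6-C7 rises to a double bond and C7-C5 drops to a single bond, which makes C6 a terminal methylene. C5 now bears the azide through N8, next to the ester group, the vinyl group and its hydrogen, and it is a stereocentre, drawn as one configuration. N4 is now the terminal nitrogen of the azide, with the formal minus charge. Measured from the reactant at its lowest located minimum, the two barriers share one level, B3LYP-D3(BJ)/def2-SVP in the gas phase, which also gave geometries and harmonic frequencies; in this class one molecule passes through the saddle point. To the electronic barrier is added the change in zero-point energy, the energy that a molecule's vibrations keep even at absolute zero. This step's barrier is 26.7 kcal/mol in electronic energy and 25.2 kcal/mol with zero-point energy: a correction of -1.5 kcal/mol. In the 71 steps counted for this class the median correction is -1.4 kcal/mol, four in five from -1.6 kcal/mol to -1.1 kcal/mol; this step's correction lies inside that range. On a further step of the class take 1.4 kcal/mol off the electronic barrier and keep a margin of 0.3 kcal/mol: that held in at least four of five counted steps. Here: 25.3 kcal/mol with the median correction, 25.2 kcal/mol by the calculation: 0.1 kcal/mol apart, inside the margin.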